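Start with the bonds to be made in `C[N:2]=[N+:5]=[N-:6].N#Cc1cccc([C:4]#[CH:3])c1>>C[n:2]1[n:5][n:6][cH:3][c:4]1-c1cccc(C#N)c1`: N2-C4 forms and N6-C3 forms. The step drawn here, read from left to right, is a 1,3-dipolar cycloaddition of an azide to an alkyne. What has to be broken? The drawing marks no bond as breaking outright, so turn to the two molecules that meet and the atoms they bring.

On the left stands `C[N:2]=[N+:5]=[N-:6]`, methyl azide, a chain of three nitrogens attached to a methyl group. Which atom is which? N2 carries the methyl group. N5 is the middle nitrogen, with a formal positive charge and a double bond drawn to each neighbour. N6 is the terminal nitrogen, with a formal negative charge and no substituent.

The second molecule is `[CH:3]#[C:4]c1cccc(C#N)c1`, a benzene ring with an ethynyl group and a cyano group meta to each other. Look at the triple bond of the ethynyl group, C4-C3. C3 is the terminal carbon and carries a hydrogen. C4 is bound directly to the benzene ring.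

What do the new bonds do to these two chains? N2 is joined to C4 and N6 is joined to C3, so the three nitrogens and the two alkyne carbons close up into a ring. The product is `Cn1nncc1-c1cccc(C#N)c1`, a triazole: a five-membered ring of three nitrogens and two carbons.

Which groups end up next to each other? The methyl group stays on N2 and the aryl group stays on C4. N2-C4 joins exactly these two atoms, so the two groups stand on neighbouring ring atoms. C3 keeps its hydrogen, and N5 and N6 carry no substituent in the product. C4-C3, the triple bond of the alkyne, is now a bond inside the ring, and N5-N6 is a ring bond as well. The cyano group stands on the aryl ring on both sides of the arrow, meta to the ring carbon that bears C4.

A bond's progress is the share made of its change in Wiberg bond order from end to end of the path; the energies, electronic, in the gas phase, at B3LYP-D3(BJ)/def2-SVP, count from the complex of the two partners. This step's barrier is 19.2 kcal/mol and its reaction energy -67.5 kcal/mol. The saddle point has N2-C4 at 2.23 Å (bond order 0.25) and N6-C3 at 2.12 Å (bond order 0.33). The 204 steps of its class, computed alike, have a median of 22% for how far the two forming bonds have come at the saddle point, and eight of ten lie between 21% and 24%; here it is 22% on the mean: this step lies at that median. Of these steps the half with a reaction energy of -66.6 kcal/mol or under has its saddle points at a median of 21%, the other half at 22%: within a point of each other: in this class the two halves do not part; this step is of the more downhill half. The 167 classes computed alike, cut in three by their median reaction energies: in the most downhill third (-107.9 kcal/mol to -35.0 kcal/mol) the classes' saddle points lie at a median of 26%, in the middle third at 39%, in the third at the uphill end (-7.8 kcal/mol to +38.4 kcal/mol) at 51%; this step's class, at -66.6 kcal/mol, is of the first third; for related steps textbooks know this direction, the more downhill the earlier the saddle point, as the Hammond postulate. In this step's class the bonds have come within 2 points of the class's median in eight of ten or more of the steps: so much to allow for on a next step of the class.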